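`C/[C:6]([CH3:9])=[C:4](\c1cccc(C#N)c1)[CH:2]=[O:3]`

Let us start with what is drawn on the board. C4 bears an aryl ring with a cyano group on it, and it also bears the aldehyde carbon C2, whose oxygen is O3. C4 is double-bonded to C6, and C6 bears two methyl groups. One of these methyl groups is C9, and we label one of its hydrogens H9.

The reaction we are looking at is `C/[C:6]([CH3:9])=[C:4](\c1cccc(C#N)c1)[CH:2]=[O:3]>>C[C:6](=[CH2:9])/[C:4](c1cccc(C#N)c1)=[CH:2]\[OH:3]`. The step drawn here, read from left to right, is a [1,5] sigmatropic shift of hydrogen from a methyl group, cis to the carbonyl group, to the oxygen of an enone or enal, giving a dienol.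

Reading across the arrow, we see H9-C9 break and H9-O3 form. C9-C6 rises to a double bond and C6-C4 drops to a single bond. C4-C2 rises to a double bond and C2-O3 drops to a single bond.

We have the saddle point and the minima on both sides as optimised at B3LYP-D3(BJ)/def2-SVP, and each other level is a single point on those geometries. What does a change of level do to the barrier? How high is the barrier at each level? And what is the reaction energy at each of them?

Energies are given in electronic energy at B3LYP-D3(BJ)/def2-SVP in the gas phase and a barrier is counted from the reactant at its lowest located minimum, unless something else is named.

Our first move is to another basis set, and with B3LYP-D3(BJ)/def2-SVP as the reference, B3LYP-D3(BJ)/6-31G(d)//B3LYP-D3(BJ)/def2-SVP gives a barrier, counted from the reactant at its lowest located minimum, that is 3.7 kcal/mol higher, in electronic energy in the gas phase. Our second move changes functional and basis set in one go, and with B3LYP-D3(BJ)/def2-SVP as the reference, ωB97M-V/def2-TZVP//B3LYP-D3(BJ)/def2-SVP gives a barrier, counted from the reactant at its lowest located minimum, that is 3.2 kcal/mol higher, in electronic energy in the gas phase. The third move changes both again, and with B3LYP-D3(BJ)/def2-SVP as the reference, ωB97X-D/6-311+G(d,p)//B3LYP-D3(BJ)/def2-SVP gives a barrier, counted from the reactant at its lowest located minimum, that is 3.6 kcal/mol higher, in electronic energy in the gas phase.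

Now for the barriers themselves. Our reference calculation finds a 25.4 kcal/mol barrier above the reactant at its lowest located minimum, in electronic energy at B3LYP-D3(BJ)/def2-SVP in the gas phase. Going on in the same order, we have a 29.1 kcal/mol barrier above the reactant at its lowest located minimum, in electronic energy at B3LYP-D3(BJ)/6-31G(d)//B3LYP-D3(BJ)/def2-SVP in the gas phase. The next entry on the board is a 28.6 kcal/mol barrier above the reactant at its lowest located minimum, in electronic energy at ωB97M-V/def2-TZVP//B3LYP-D3(BJ)/def2-SVP in the gas phase. The third move brings us to a 29.0 kcal/mol barrier above the reactant at its lowest located minimum, in electronic energy at ωB97X-D/6-311+G(d,p)//B3LYP-D3(BJ)/def2-SVP in the gas phase.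

That leaves the dienol end of the step. For our reference, the calculation has a reaction energy of 7.7 kcal/mol between the reactant and the product, each at its lowest located minimum, in electronic energy at B3LYP-D3(BJ)/def2-SVP in the gas phase. With the change of basis set we write down a reaction energy of 11.4 kcal/mol between the reactant and the product, each at its lowest located minimum, in electronic energy at B3LYP-D3(BJ)/6-31G(d)//B3LYP-D3(BJ)/def2-SVP in the gas phase. Then come a reaction energy of 6.5 kcal/mol between the reactant and the product, each at its lowest located minimum, in electronic energy at ωB97M-V/def2-TZVP//B3LYP-D3(BJ)/def2-SVP in the gas phase, and a reaction energy of 7.5 kcal/mol between the reactant and the product, each at its lowest located minimum, in electronic energy at ωB97X-D/6-311+G(d,p)//B3LYP-D3(BJ)/def2-SVP in the gas phase.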